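`C[O:4][C@@:6]1(COC(F)(F)F)[N:5]=[N:2]1>>C[O:4][C:6]COC(F)(F)F.[N:5]#[N:2]`

`CC(=O)OC[C@:6]1([O:4]C)[N:5]=[N:2]1>>CC(=O)OC[C:6][O:4]C.[N:5]#[N:2]`

Each of the two reactions drawn here, read from left to right, is a loss of dinitrogen from a diazirine to a carbene.

In the trifluoromethoxy member and the acetoxy member alike, the reactant holds the same three-membered ring of C6, N5 and N2, with a double bond between N5 and N2. Outside the ring, C6 carries two substituents: a methoxy group, bonded through O4, and a methylene carbon. The bond changes are also shared. C6-N5 breaks and C6-N2 breaks, which opens the ring, and the N5-N2 bond rises to a triple bond. No new bond appears between atoms that stand apart in the reactant. The products of each reaction are dinitrogen, made up of N5 and N2, and a carbene centred on C6, which retains the methoxy group and the methylene carbon. The one group that is changed sits on that methylene carbon: a trifluoromethoxy group in the trifluoromethoxy member, an acetoxy group in the acetoxy member. It stands on no reacting atom. The methylene carbon lies between its oxygen and C6, so the group is attached to a neighbour of C6, and none of its own bonds is among those that break.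

Every barrier below is computed at B3LYP-D3(BJ)/def2-SVP in the gas phase; two barriers that lie 1.0 kcal/mol or less apart count as too close to call; both kinds of energy rest on the geometries computed at B3LYP-D3(BJ)/def2-SVP, and the harmonic frequencies are computed there too; a barrier means, for both members, the height above the reactant at its lowest located minimum; a zero-point-corrected energy holds the electronic energy and the zero-point energy of the harmonic vibrations.

In electronic energy the calculation gives 24.3 kcal/mol for the trifluoromethoxy member and 26.3 kcal/mol for the acetoxy member; the gap is 2.0 kcal/mol, and the lower barrier is the trifluoromethoxy member's.

In the zero-point-corrected energy the barrier is 22.4 kcal/mol for the trifluoromethoxy member and 24.0 kcal/mol for the acetoxy member; between the two lies a gap of 1.6 kcal/mol, the trifluoromethoxy member being the lower.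

The change from electronic energy to the zero-point-corrected energy moves the trifluoromethoxy member's barrier by -1.9 kcal/mol and the acetoxy member's by -2.3 kcal/mol; with its sign, as the acetoxy member's barrier less the trifluoromethoxy member's, the gap reads +2.0 kcal/mol and then +1.6 kcal/mol: a move of 0.4 kcal/mol.

Taking the counted pairs of the class together, 102 pairs of 78 reactions, the same change of the kind of energy moves a barrier by 2.3 kcal/mol in the median and a pair's gap by 0.1 kcal/mol, sizes without sign; eight of ten gaps move by 0.2 kcal/mol or less; the order that is called in electronic energy, in 60 pairs, stands in the zero-point-corrected energy in 58, is turned round in none and is too close to call in 2; the count holds this pair too.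

As for a further pair of this class, the gap in electronic energy stands for the gap in the zero-point-corrected energy, give or take 0.2 kcal/mol in eight cases of ten; a single barrier is another matter: its median move, 2.3 kcal/mol, is at least twice the gap's, 0.1 kcal/mol; these numbers are on the change of the kind of energy alone, not on how true the harmonic treatment is.

Here the gap moves by 0.4 kcal/mol and so lies beyond the 0.2 kcal/mol that eight of ten keep; the order of the two holds, with the trifluoromethoxy member the lower in electronic energy as in the zero-point-corrected energy.

How often such an estimate holds was counted on some computed cases of the class; for further cases it may hold less often.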